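On seeing the structures, the forecaster pictured one ring of six reacting atoms in which methane would add across the two ends of the conjugated imine. The reactants are `[H]/[N:8]=[CH:1]/[CH:2]=[CH:7]\C` and `[CH4:6]`, and the product is `C[CH:7](/[CH:2]=[CH:1]\[NH2:8])[CH3:6]`.

Which bonds change? As drawn, C6-H6 breaks, N8-H6 forms and C7-C6 forms. In the product the double bond stands between C2 and C1, and N8 is an amino nitrogen.

What would the barrier be? The forecaster reasoned that methane would be a poor partner, since its bond to hydrogen is strong and unpolarised. It reasoned that nitrogen should take up the hydrogen readily. The forecaster held that the methane bond would have to give way largely ahead of any compensation from the two new bonds, so the climb was expected to be very demanding.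

Where would the hydrogen sit? The forecaster expected H6 to lie roughly in the middle between C6 and N8, with the breaking bond stretched and the forming bond still somewhat long. The forecaster argued that the size of the barrier would keep the transition state balanced, so that it should be central.

What does the geometry of the saddle point look like? The calculation gives 2.43 Å for C7-C6 and 1.22 Å for N8-H6 and 1.49 Å for C6-H6 at the transition state.

How much bonding stands behind these distances? A word on the definitions comes here: the charges are IAO charges and the bond orders are of Wiberg's kind, in the IAO basis, at B3LYP-D3(BJ)/def2-SVP on the data set's geometries. The calculation gives C6-H6 with a bond order of 0.36 at the transition state, beside N8-H6 with a bond order of 0.55 and C7-C6 with a bond order of 0.34.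

How far has each bond come? On the two bonds to H6: C6-H6 has made 63% of its change in bond order, and N8-H6 has made 60% of its change in bond order. On the carbon-carbon bond: C7-C6 has made 34% of its change in bond order. As an average, the three forming and breaking bonds have made 52% of their change in bond order on average, and the calculation gives a synchronicity of 0.82 at the transition state.

What of the conjugated chain? At the saddle point the calculation finds N8-C1 with a bond order of 1.46 at the transition state, C2-C1 with a bond order of 1.39 and C7-C2 with a bond order of 1.45.

How is the charge spread over the reacting atoms? The calculation puts a charge of -0.60 e on C6, a charge of 0.22 e on H6 and a charge of -0.42 e on N8.

How high is the saddle point? For the energies, the level is B3LYP-D3/TZVP in the gas phase and the energies are given in electronic energy, unless something else is named; a barrier is counted from the separate reactants, each as the data set optimised it on its own. The energies are the RGD1 data set's own, at B3LYP-D3/TZVP; the set assigned the saddle point to this reaction with a trained classifier and reports no path followed from it at a DFT level; bond orders and charges are ours, at B3LYP-D3(BJ)/def2-SVP on the data set's geometries. The calculation gives a barrier of 52.4 kcal/mol in electronic energy at B3LYP-D3/TZVP in the gas phase (above the separate reactants, each as the data set optimised it on its own).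

What does the product side give? The calculation finds a reaction energy of -14.3 kcal/mol in electronic energy at B3LYP-D3/TZVP in the gas phase (between the molecules of the two sides, each as the data set optimised it on its own). For the back reaction it gives a reverse barrier of 66.7 kcal/mol in electronic energy at B3LYP-D3/TZVP in the gas phase (above the product as the data set optimised it on its own).

Now the verdicts, item by item. On the height of the climb: the blind forecast of 54.0 kcal/mol for the barrier in electronic energy at B3LYP-D3/TZVP in the gas phase (above the separate reactants, each as the data set optimised it on its own) came out 1.6 kcal/mol too high, which counts as a hit.

On the forming bond to nitrogen: the blind forecast of 1.35 Å for N8-H6 at the transition state came out 0.13 Å too long, which counts as a hit.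

On the breaking bond of methane: the forecast of 1.40 Å for C6-H6 came out 0.09 Å too short, which counts as a hit.

On the character of the saddle point: the blind forecast that the transition state would be central holds: this is a central transition state.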